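`FC(F)(F)[C:5]([CH:6]=[C:9]=[O:1])=[O:8].FC(F)(F)[C:2]#[CH:4]>>FC(F)(F)[c:5]1[cH:6][c:9](=[O:1])[cH:4][c:2](C(F)(F)F)[o:8]1`

`FC(F)(F)[C:5]([CH:6]=[C:9]=[O:1])=[O:8].C[C:2]#[CH:4]>>C[c:2]1[o:8][c:5](C(F)(F)F)[cH:6][c:9](=[O:1])[cH:4]1`

Read from left to right, both reactions drawn here are of one class: each is a [4+2] cycloaddition of an alpha-oxoketene with an alkyne to a 4H-pyran-4-one.

The two structures differ at one position, the group on C2: a trifluoromethyl group in the trifluoromethyl member, a methyl group in the methyl member. C2 is an alkyne carbon that takes on a new bond, and the changed group stands directly on this reacting atom. The alkyne in each member is terminal: C2 is triply bonded to C4, and C4 bears a hydrogen.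

The alpha-oxoketene is the same molecule in the two reactions. Its C5 carries a trifluoromethyl group and the carbonyl oxygen O8. C5 is joined to C6, which bears a hydrogen, and C6 is double-bonded to the ketene carbon C9, which is double-bonded in turn to O1.

In each member two bonds form, O8-C2 and C9-C4, and no bond breaks as drawn. O8-C5 drops to a single bond, C6-C9 drops to a single bond, and C5-C6 rises to a double bond. C2-C4, triple in the alkyne, stands as a double bond in the product.

Each product holds a six-membered ring with one oxygen in it. The ring runs O8, C2, C4, C9, C6, C5 and back to O8, with O1 as a carbonyl oxygen on C9. The product of the trifluoromethyl member carries trifluoromethyl groups on C2 and on C5; that of the methyl member carries a methyl group on C2 and a trifluoromethyl group on C5.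

The geometries come from B3LYP-D3(BJ)/def2-SVP for both levels; the zero of both barriers is the separated molecules; which barrier is the lower is said only for gaps over 1.0 kcal/mol; every barrier below is an electronic energy in the gas phase.

At B3LYP-D3(BJ)/def2-SVP one finds a barrier of 14.8 kcal/mol for the trifluoromethyl member and of 9.8 kcal/mol for the methyl member; the methyl member's is the lower by 5.0 kcal/mol.

The trifluoromethyl member's barrier stands at 19.1 kcal/mol and the methyl member's at 12.9 kcal/mol at B3LYP-D3(BJ)/def2-TZVP: the two lie 6.2 kcal/mol apart, and the methyl member has the lower barrier.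

Set against B3LYP-D3(BJ)/def2-SVP, B3LYP-D3(BJ)/def2-TZVP moves the trifluoromethyl member's barrier by +4.3 kcal/mol and the methyl member's by +3.1 kcal/mol: the gap (the methyl member's barrier less the trifluoromethyl member's) goes from -5.0 kcal/mol to -6.2 kcal/mol and so moves by 1.2 kcal/mol.

For the 299 pairs counted in this class, which 216 reactions make up, barriers move by 3.6 kcal/mol in the median, gaps by 0.3 kcal/mol, each taken without its sign; in eight of ten pairs the gap moves by 0.6 kcal/mol at most; of the 196 pairs whose gap is called at B3LYP-D3(BJ)/def2-SVP, the order at B3LYP-D3(BJ)/def2-TZVP is the same in 179, the reverse in none and too close to call in 17; this pair is among those counted.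

If a further pair of this class is in question, the estimate of the gap at B3LYP-D3(BJ)/def2-TZVP is the gap at B3LYP-D3(BJ)/def2-SVP, to within 0.6 kcal/mol in eight cases of ten; a barrier by itself moves by 3.6 kcal/mol in the median, at least twice as far as a gap (0.3 kcal/mol); these numbers are on the change of level alone, not on how true either level is.

Worked on this pair: a move of 1.2 kcal/mol, beyond the allowance of 0.6 kcal/mol; the methyl member has the lower barrier at B3LYP-D3(BJ)/def2-SVP and at B3LYP-D3(BJ)/def2-TZVP alike: the order holds.

How often such an estimate holds was counted on some computed cases of the class; for further cases it may hold less often.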